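A: The drawn structures come as one line: `c1(C)c(cc(-c2ccccc2N2C[CH2:5][NH:6]CC2)cc1)C.O=C1[N:1](C(c2ccccc21)=O)[O:9]>>c1c(cc(C)c(C)c1)-c1c(N2C[CH:5][NH:6]CC2)cccc1.c1cccc2c1C([N:1]([OH:9])C2=O)=O`.

B: What sits around the reacting atoms on the left?

A: The substrate has two linked benzene rings. One carries two methyl groups, and the other carries a six-membered piperazine ring through one ring nitrogen. The far ring nitrogen is N6, which bears a hydrogen. C5 is the ring carbon bonded to N6, and it carries H5. In the phthalimide oxyl, O9 sits on N1, and N1 stands between two carbonyl groups.

B: And on the right?

A: In the products O9 carries the former H5, and C5 has lost it. C5-H5 breaks and H5-O9 forms. As drawn, the step is a hydrogen atom transfer to the phthalimide N-oxyl radical.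

B: What would someone reason from those structures alone?

A: The forecaster had the drawings, the changing bonds, the method and the questions, but no number. The forecaster reasoned that overlap with the lone pair on N6 should stabilise the carbon radical at C5. It reasoned that this carbon-hydrogen bond would be considerably weaker than an ordinary alkyl one.

B: And the partner?

A: The forecaster thought the oxyl strongly electrophilic and the amine-bearing carbon electron rich. It expected polar stabilisation from partial charge transfer toward the imide at the saddle point. That charge transfer should lower the barrier relative to a benzylic or plain alkyl donor.

B: Anything pulling the other way?

A: The forecaster reasoned that some binding between the partners would be given up at the transition state, and that this should raise the barrier. The forecaster concluded that the barrier should be a compromise between polar help and lost binding.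

B: And the lengths?

A: The forecaster expected a roughly central transition state with a stretched C5-H5. It expected H5-O9 to be slightly shorter than C5-H5 since oxygen has the smaller radius.

B: What stands behind the energies we compare this with?

A: Gas-phase electronic energy is meant, counted from the complex of both partners. The neural network potential OrbMol v2 yielded energies and coordinates. The potential was trained to match ωB97M-V with def2-TZVPD. A small network taught on like steps at the potential's target DFT level adjusted the electronic energies and left the geometries unchanged.

B: How high is the barrier?

A: The calculation arrives at a barrier of 15.6 kcal/mol. The blind guess of 9.0 kcal/mol for the barrier came out 6.6 kcal/mol too low. A single arrangement and conformer of the partners was followed, and a lower one is not ruled out.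

B: How do the two sides compare?

A: Set side by side, they give an energy change of 4.9 kcal/mol, from one end of the path to the other, the products lying together as one complex.

B: What about the bonds next to the transferring hydrogen?

A: On the amine side the optimised structures have C5-N6 measuring 1.46 Å at the path's reactant end, C5-N6 measuring 1.40 Å in the transition state and C5-N6 measuring 1.38 Å at the path's end. On the oxyl side they have N1-O9 of length 1.25 Å at the path's start, N1-O9 measuring 1.32 Å in the transition state and N1-O9 measuring 1.36 Å at the product end of the path.

B: And the transferring hydrogen itself?

A: On the carbon side the computed geometries show C5-H5 at 1.10 Å at the path's reactant end and C5-H5 measuring 1.24 Å in the transition state. The forecast of 1.28 Å for C5-H5 lay 0.04 Å too long.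

B: Which leaves the oxygen side.

A: In the calculation the oxygen side has H5-O9 of length 0.99 Å at the end of the path and H5-O9 measuring 1.37 Å at the saddle. The forecast of 1.24 Å for H5-O9 came out 0.13 Å too short. Electronic energies contain no zero-point energy, while a hydrogen moves in this step.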